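`CO[B:2](OC)[CH2:8]/[CH:1]=[CH:5]\C.C[CH:3]=[O:4]`

Take three bonds, C5-C3, B2-O4 and C8-B2, and find them in this drawing: `CO[B:2](OC)[CH2:8]/[CH:1]=[CH:5]\C.C[CH:3]=[O:4]>>CO[B:2](OC)[O:4][C@H:3](C)[C@@H:5](C)[CH:1]=[CH2:8]`. The step drawn here, read from left to right, is an allylboration of an aldehyde.

What are you looking at on the left? One molecule is a dimethyl boronate: boron B2 carries two methoxy groups and a butenyl chain, bound through its methylene carbon C8. Along that chain, C8 is bonded to C1, C1 is double-bonded to C5, and C5 bears a methyl group, drawn cis to C8 across the double bond. The other molecule is acetaldehyde, with a methyl group and a hydrogen on the carbonyl carbon C3, and O4 double-bonded to C3. And on the right? You have a single molecule, a borate triester, in which B2 carries two methoxy groups and O4.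

Which bonds are new? C5-C3 forms, joining the two carbon chains, and B2-O4 forms. Which bond is gone? C8-B2 breaks. In the same step, C1-C8 rises to a double bond, C5-C1 drops to a single bond, and O4-C3 drops to a single bond. What do you find at the reacting carbons? C3 holds a methyl group, a hydrogen and O4. C5 holds a methyl group, a hydrogen and a vinyl group made up of C1 and C8. Both are stereocentres, each drawn with a defined configuration.

The energies are electronic, in the gas phase; only the level of the energy changes: the geometries are those of B3LYP-D3(BJ)/def2-SVP; each reaction energy is taken between the separate, relaxed molecules of the two sides. At B3LYP-D3(BJ)/def2-SVP this step's reaction energy is -44.0 kcal/mol; at ωB97M-V/def2-TZVP it is -43.2 kcal/mol; the shift is +0.8 kcal/mol. For this class (98 counted steps), the median shift is +2.0 kcal/mol and eight of ten fall between +0.6 kcal/mol and +2.9 kcal/mol; among those counted, this step lies inside that span. On a further step of the class, add 2.0 kcal/mol to its reaction energy at B3LYP-D3(BJ)/def2-SVP to estimate the one at ωB97M-V/def2-TZVP, give or take 1.4 kcal/mol, that span's farthest reach from its median; it is the shift's spread that the margin measures: how near either level comes to the true value is another matter. For this step the rule yields -44.0 kcal/mol plus 2.0 kcal/mol, that is -42.0 kcal/mol; the value computed at ωB97M-V/def2-TZVP is -43.2 kcal/mol, 1.2 kcal/mol away, inside the margin.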